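`Clc1ccc([C:9]#[N+:5][O-:3])cc1.c1cncc([CH:6]=[CH2:4])c1`

How much can a barrier respond to the group on C9, when C9 itself is one of the atoms that react?

Before any number, what has to be known is what the four reactions share. Each joins the same partner, `C=Cc1cccnc1`, to a three-atom unit made of C9, N5 and O3; `Clc1ccc([C:9]#[N+:5][O-:3])cc1.c1cncc([CH:6]=[CH2:4])c1>>Clc1ccc([C:9]2=[N:5][O:3][CH2:4][C@H:6]2c2cccnc2)cc1` is the case of the 4-chlorophenyl member. In the partner, C6 bears the pyridine ring and C4 is the methylene end. Two bonds form, C9-C6 and O3-C4. C6-C4 drops to a single bond, and C9-N5, drawn triple in the reactant, is drawn double in the product. At the transition state the reacting atoms form a ring of five atoms in every member.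

What differs, then? Only the group on C9. The reactants are `[O-:3][N+:5]#[C:9]c1ccc(Cl)cc1`, `C[C:9]#[N+:5][O-:3]`, `N#Cc1ccc([C:9]#[N+:5][O-:3])cc1` and `[O-:3][N+:5]#[C:9]c1ccc(F)cc1`, with 4-chlorophenyl, methyl, 4-cyanophenyl and 4-fluorophenyl on C9. That group stands outside the closing ring, attached directly to a reacting atom. Three of the members carry a benzene ring on C9, and these three differ at the ring position opposite C9: chlorine, a cyano group, fluorine. The methyl member stands apart as drawn, with one carbon and no ring on C9.

Two things remain open: how high is each barrier, and does any other quantity vary from member to member along with it? What follows is electronic energy at ωB97M-V/def2-TZVP on geometries from B3LYP-D3(BJ)/def2-SVP in the gas phase wherever nothing else is named, with each barrier counted from the separated molecules.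

Does a benzene ring on C9 make a difference to the barrier? Set one such member beside the methyl member: the barrier in electronic energy above the separated molecules at ωB97M-V/def2-TZVP//B3LYP-D3(BJ)/def2-SVP in the gas phase for the 4-chlorophenyl member, 11.4 kcal/mol, is lower than that for the methyl member, 12.6 kcal/mol. The two members still unplaced go side by side: the barrier in electronic energy above the separated molecules at ωB97M-V/def2-TZVP//B3LYP-D3(BJ)/def2-SVP in the gas phase for the 4-cyanophenyl member, 11.5 kcal/mol, and that for the 4-fluorophenyl member, 11.7 kcal/mol, are about the same. How wide is the whole spread? The calculation gives a range of 1.2 kcal/mol between the lowest and the highest value of the barrier in electronic energy above the separated molecules at ωB97M-V/def2-TZVP//B3LYP-D3(BJ)/def2-SVP in the gas phase in the series.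

Which other quantity deserves a look? Take the reaction energy. In rising order of the reaction energy in electronic energy between the separate, relaxed molecules of the two sides at ωB97M-V/def2-TZVP//B3LYP-D3(BJ)/def2-SVP in the gas phase: the 4-cyanophenyl member, -49.6 kcal/mol, and the 4-chlorophenyl member, -48.8 kcal/mol, and the 4-fluorophenyl member, -48.7 kcal/mol, about the same; the methyl member, -47.1 kcal/mol.

A second candidate is the geometry at the saddle point. What does O3-C4 measure there? In rising order of the length of O3-C4 at the transition state: the 4-chlorophenyl member, 2.15 Å, and the 4-cyanophenyl member, 2.16 Å, and the 4-fluorophenyl member, 2.16 Å, about the same; the methyl member, 2.22 Å. And the other new bond? The optimised structures have C9-C6 measuring 2.21 Å at the transition state of the 4-chlorophenyl member and C9-C6 measuring 2.21 Å at the transition state of the methyl member. The remaining pair has C9-C6 measuring 2.22 Å at the transition state of the 4-cyanophenyl member and C9-C6 measuring 2.20 Å at the transition state of the 4-fluorophenyl member.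

Lengths alone leave a question open: which of the two new bonds has come further in each member? That takes bond orders: the bond orders are of Wiberg's kind, in the IAO basis, at B3LYP-D3(BJ)/def2-SVP. O3-C4 and C9-C6 are about equally far along at the transition state of the 4-chlorophenyl member, and C9-C6 and O3-C4 are about equally far along at the transition state of the methyl member. At the transition state of the 4-cyanophenyl member, O3-C4 and C9-C6 are about equally far along, and at the transition state of the 4-fluorophenyl member, O3-C4 and C9-C6 are about equally far along.

How evenly, in numbers? The structures give a synchronicity of 0.97 at the transition state of the 4-chlorophenyl member and a synchronicity of 0.97 at the transition state of the methyl member. The remaining pair has a synchronicity of 0.97 at the transition state of the 4-cyanophenyl member and a synchronicity of 0.98 at the transition state of the 4-fluorophenyl member.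

How much of the journey have those bonds made? On average the two forming bonds stand at 31% of their change in bond order at the transition state of the 4-chlorophenyl member, and on average the two forming bonds stand at 30% of their change in bond order at the transition state of the methyl member. On average the two forming bonds stand at 31% of their change in bond order at the transition state of the 4-cyanophenyl member, and on average the two forming bonds stand at 31% of their change in bond order at the transition state of the 4-fluorophenyl member.

Where on the path does that place the saddle point? The transition state is early in all four members.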